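Two bonds have to be made in `COC(=O)[CH:7]=[N+:1]=[N-:6].C[CH:8]=[S:2]>>COC(=O)[C@H:7]1[N:1]=[N:6][C@H:8](C)[S:2]1`: C7-S2 and N6-C8. As drawn, from left to right, this step is a 1,3-dipolar cycloaddition of a diazo compound to a thiocarbonyl group. C7-N1 drops to a single bond and S2-C8 drops to a single bond; those are the two changes of order I can read off the drawing, and no bond is lost outright. N1-N6 is drawn as a double bond on both sides of the arrow, so I give it no change here.

Now the partners, for later me. The diazo compound, `COC(=O)[CH:7]=[N+:1]=[N-:6]`, is the methyl ester of diazoacetic acid. Its chain of three atoms runs C7, N1, N6. C7 carries one hydrogen and the ester group and is double-bonded to N1. N1 bears a formal positive charge, and N6, at the end of the chain, bears a formal negative charge. The other partner, `C[CH:8]=[S:2]`, is thioacetaldehyde: C8 carries one hydrogen and a methyl group and is double-bonded to S2, which has no further substituent. Neither atom of that double bond has a formal charge.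

Pairing of the ends: the carbon end of the chain, C7, is joined to sulfur, and the nitrogen end, N6, is joined to carbon, C8.

What is new in `COC(=O)[C@H:7]1[N:1]=[N:6][C@H:8](C)[S:2]1` is a neutral ring of five atoms, with S2 joined to both C7 and C8, and N1 double-bonded to N6. C7 now bears its hydrogen, the ester group, N1 and S2; C8 bears its hydrogen, the methyl group, N6 and S2. Both are drawn as stereocentres.

Counted from the separated molecules: electronic energies, gas phase, geometries from B3LYP-D3(BJ)/def2-SVP throughout. Between B3LYP/def2-SVP and B3LYP-D3(BJ)/def2-SVP this step's barrier moves by -6.9 kcal/mol: from 11.6 kcal/mol to 4.7 kcal/mol. For that change the class's median is -8.3 kcal/mol over 34 steps computed alike; eight of ten lie between -9.2 kcal/mol and -6.5 kcal/mol; this step lies inside that span. For a next step of this class computed alike: add the class's median to the barrier at B3LYP/def2-SVP and allow for 1.8 kcal/mol: in eight of ten or more of these steps the sum lay that near the barrier at B3LYP-D3(BJ)/def2-SVP. For this step the sum is 3.3 kcal/mol and the barrier at B3LYP-D3(BJ)/def2-SVP 4.7 kcal/mol: 1.4 kcal/mol apart, within the allowance; without the median added the miss is 6.9 kcal/mol; this step is one of the 34 steps counted.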